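Start with what hangs on the reacting atoms in `N[C:3](=[O:8])/[C:2](O)=[CH:6]\[C:7]1=[CH:1][NH:5]1`. C7, C1 and N5 make up a three-membered ring, with a double bond drawn from C7 to C1 and a hydrogen on N5. From C7 a chain runs through C6, which carries a hydrogen, to C2, which carries a hydroxyl group, and on to C3. C3 is the carbon of a primary amide: it bears an amino group and the carbonyl oxygen O8. In the product `[H]/[N:5]=[CH:1]/[c:7]1[o:8][c:3](N)[c:2](O)[cH:6]1` the small ring is gone. N5 and C1 stand outside as an imine arm on C7, and C7, C6, C2, C3 and O8 make a five-membered ring that keeps the hydroxyl group on C2 and the amino group on C3.

As drawn, one bond forms and one breaks. C7-O8 forms and closes the new ring. N5-C7 breaks and opens the old one. The other bonds of the chain and of the small ring shift their order around these two.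

What would one expect from the structures alone? The forecaster reasoned that cutting the nitrogen away from C7 would free the small ring of what destabilises it, and that C7 would then be left open to attack by the carbonyl oxygen. It thought that the ring bond to nitrogen was weak and that its stretching should start the whole process. The new bond to oxygen was expected to form only once C7 had largely come free. The forecaster judged that the reaction should release a great deal of energy, so it expected a small barrier. On the same ground it expected a transition state that would look like the starting material. The forecaster pictured the two bond events as well separated, so it expected a second stage of ring closure beyond the single transition state.

Now the path itself, from the reactant end. Two conventions are needed for it: unless something else is named, an energy here is an electronic energy at B3LYP-D3(BJ)/def2-SVP in the gas phase, and a barrier is counted from the minimum at the reactant end of the path, and the bond orders are of Wiberg's kind, in the IAO basis.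

The place to look at is C7, with its ring nitrogen on one side and the amide oxygen across the gap on the other. In the calculation, at 2% of the stretch of the path in which the bonds change the electronic energy at B3LYP-D3(BJ)/def2-SVP in the gas phase is 6.8 kcal/mol above the minimum at the reactant end of the path, with C7-O8 at 2.57 Å (bond order 0.02), N5-C7 at 1.72 Å (0.84).

How high is the top? The path passes over a barrier in electronic energy above the minimum at the reactant end of the path at B3LYP-D3(BJ)/def2-SVP in the gas phase that comes to 13.5 kcal/mol. A second functional on the same geometries returns a barrier in electronic energy above the minimum at the reactant end of the path at ωB97M-V/def2-TZVP//B3LYP-D3(BJ)/def2-SVP in the gas phase that comes to 17.9 kcal/mol. Against the height of the path's own summit, the blind forecast of 10.0 kcal/mol for the barrier in electronic energy above the minimum at the reactant end of the path at B3LYP-D3(BJ)/def2-SVP in the gas phase was 3.5 kcal/mol too low.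

Where along the bond changes does that summit stand? The blind forecast that the transition state would be early holds: judged by how far the bond changes have come, the transition state is early.

Beyond the top, keep watching the same two distances at C7, now with the nitrogen and the oxygen both within reach of it. Here at 50% of the stretch of the path in which the bonds change the electronic energy at B3LYP-D3(BJ)/def2-SVP in the gas phase is 4.0 kcal/mol above the minimum at the reactant end of the path, with C7-O8 at 2.10 Å (bond order 0.44), N5-C7 at 2.14 Å (0.26).

What remains is how the two bonds at C7 share the road. On the sequence: the blind forecast that N5-C7 would change before C7-O8 along the path holds: along the path C7-O8 lags behind N5-C7. As to the shape of the path, the forecast that the path would run in two stages does not hold: along the path the bonds change in one stage.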